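Which bonds change, and between which atoms, in the reaction `COc1ccc([Se@:5](=[O:1])[C@H:9](C)[CH3:2])cc1>>COc1ccc([Se:5][OH:1])cc1.C[CH:9]=[CH2:2]`?

The step drawn here, read from left to right, is a selenoxide syn elimination.

Selenium Se5 in the reactant carries three partners: the doubly bonded oxygen O1, an aryl ring with a methoxy group para to selenium, and an isopropyl group attached through C9. C9 bears one hydrogen and two methyl groups. One of these methyl groups is labelled C2, and one of its three hydrogens is named H2. Read along the drawing, the reacting atoms make a chain running O1, Se5, C9, C2, H2, and O1 has no partner other than selenium. H2 passes from C2 to O1: the H2-C2 bond breaks and the H2-O1 bond forms. The C9-Se5 bond breaks in the same step, and C2-C9 rises to a double bond. The selenium-oxygen link is drawn double in the reactant and single in the product. The selenium product is a selenenic acid, with selenium bonded to the aryl ring and to O1, and O1 bearing the former H2. The other product is propene, with its remaining methyl group on C9.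

The barriers told here are electronic energies, all at B3LYP-D3(BJ)/def2-SVP; the geometries are those optimised in the gas phase, and a solvent model enters by single-point energies on them; the zero of every barrier is the reactant at its lowest located minimum. The barrier of this step is 18.1 kcal/mol in the gas phase, 20.5 kcal/mol in a conductor-like polarizable continuum model of acetonitrile; that makes a shift of +2.4 kcal/mol. Across the 134 steps counted in this class, the shifts centre on a median of +2.1 kcal/mol, with eight of ten inside +0.8 kcal/mol to +3.0 kcal/mol; this step is one of the counted; it lies within that span. For a further step that belongs to this class, add 2.1 kcal/mol to its barrier in the gas phase to estimate the one in the conductor-like model of acetonitrile, plus or minus 1.3 kcal/mol, the span's greatest distance from the median; the margin is as wide as the shift scatters in the class and says nothing of a model's accuracy; the margin of this class is larger than half of its median shift (1.3 kcal/mol against 2.1 kcal/mol): in eight of ten counted steps the barrier shifts the same way, by +0.8 kcal/mol at one end and +3.0 kcal/mol at the other. On the present step 18.1 kcal/mol plus 2.1 kcal/mol comes out at 20.2 kcal/mol, beside 20.5 kcal/mol computed in the conductor-like model of acetonitrile; the gap, 0.3 kcal/mol, lies inside the margin; the barrier in the gas phase, left as it is, lies 2.4 kcal/mol from the value computed in the conductor-like model of acetonitrile. This step's gas-phase barrier is better taken from ωB97M-V/def2-TZVP, which on the same geometries gives 26.4 kcal/mol.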